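The forecaster thought first of what would be missing in `FC(F)[CH2:4][OH:8].Clc1ccccc1[CH:1]=[O:6]>>FC(F)[CH:4]=[O:8].Clc1ccccc1[CH2:1][OH:6]`: a metal or an acid to hold the two oxygens together and polarise the carbonyl group. The step drawn here, read from left to right, is an uncatalysed transfer of two hydrogens from an alcohol to a carbonyl group. Partner A is `[OH:8][CH2:4]C(F)F`, which bears C4, H8, H4 and O8, and partner B is `[O:6]=[CH:1]c1ccccc1Cl`, which bears C1 and O6. In the drawn structures, C4 carries a difluoromethyl group, the hydroxyl oxygen O8 and the hydrogen H4, and H8 sits on O8. C1 is the carbonyl carbon, joined to O6 and to a benzene ring that has a chlorine on the neighbouring ring carbon. H4-C4 and O8-H8 break, while H4-C1 and H8-O6 form. The drawing also shows C4-O8 gaining double-bond character as C1-O6 drops to a single bond.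

Without outside help, the step would have to pass through a charge-separated arrangement. The forecaster reasoned that the difluoromethyl group would draw electron density from the bond to H4. That withdrawal should make C4 a poor donor of this hydrogen. The same group should also destabilise the aldehyde formed at C4, and the forecaster inferred an uphill step. The forecaster expected the ring to make C1 a reasonably willing acceptor. It also expected the conjugation of the carbonyl group with the ring to be lost as C1 became tetrahedral. An uphill step with a reluctant donor should place the transition state late. H4 would then stand closer to C1 than to C4, and H8 would have moved from O8 toward O6. The forecaster guessed a barrier and the lengths of H4-C1 and O8-H8 on the same reasoning.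

The opening question of the calculation is what it costs to bend the two partners into their arrangement at the transition state. Unless the sentence names something else, read every energy as electronic energy at ωB97X-D/def2-SVP on geometries from B3LYP-D3(BJ)/def2-SVP in the gas phase and every barrier as measured from the complex of the two partners. The electronic distortion energy of partner B at B3LYP-D3(BJ)/def2-SVP in the gas phase, 14.4 kcal/mol, is smaller than that of partner A, 60.5 kcal/mol. With the interaction between the partners brought in, 60.5 kcal/mol of electronic energy to distort partner A into its transition-state shape at B3LYP-D3(BJ)/def2-SVP in the gas phase is only one term of the balance: the 60.5 kcal/mol of electronic energy to distort partner A, the 14.4 kcal/mol of electronic energy to distort partner B and the electronic interaction energy of -52.2 kcal/mol between them add up to the barrier of 22.7 kcal/mol in electronic energy above the separated molecules at B3LYP-D3(BJ)/def2-SVP in the gas phase. The step itself has a barrier that comes to 36.6 kcal/mol in electronic energy above the complex of the two partners at ωB97X-D/def2-SVP//B3LYP-D3(BJ)/def2-SVP in the gas phase. The blind forecast of 38.0 kcal/mol for the barrier in electronic energy above the complex of the two partners at ωB97X-D/def2-SVP//B3LYP-D3(BJ)/def2-SVP in the gas phase was 1.4 kcal/mol too high, which counts as a hit.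

The geometry of the saddle point comes next. The optimised structure has a single imaginary frequency of 1289i cm-1. The migrating hydrogen H4 starts out with H4-C4 measuring 1.11 Å at the reactant end of the path and arrives at H4-C4 measuring 1.33 Å at the transition state. On the receiving carbon stand H4-C1 measuring 1.10 Å at the product end of the path and H4-C1 measuring 1.36 Å at the transition state. For this distance, the forecast of 1.38 Å for H4-C1 was 0.02 Å too long, which counts as a hit. The other hydrogen, H8, has H8-O6 measuring 0.97 Å at the product end of the path and H8-O6 measuring 1.12 Å at the transition state. On the oxygen that releases it stand O8-H8 measuring 0.98 Å at the reactant end of the path and O8-H8 measuring 1.29 Å at the transition state. The forecast of 1.18 Å for O8-H8 was 0.11 Å too short.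

Electrons and bond orders complete the description. Bond orders are Wiberg bond orders in the IAO basis and charges are IAO charges, at B3LYP-D3(BJ)/def2-SVP. Partner A has given up 0.16 e of charge at the transition state, and partner B has taken up 0.16 e of charge at the transition state. The carbon C4 carries -0.05 e on C4 at the reactant end of the path and 0.10 e on C4 at the transition state, and C1 carries 0.25 e on C1 at the reactant end of the path and 0.13 e on C1 at the transition state. The bond order of H8-O6 at the transition state, 0.52, is larger than that of H4-C1, 0.44, and the bond order of H4-C4 at the transition state, 0.47, is larger than that of O8-H8, 0.35.

How far has each pair of bonds come at the saddle point? H4-C4 and H4-C1 are about equally far along at the transition state, and H8-O6 and O8-H8 are about equally far along at the transition state. Along the path the bonds change in one stage, and the step shows a synchronicity of 0.94 at the transition state. The four forming and breaking bonds have made 54% of their change in bond order on average at the transition state. The blind forecast that the transition state would be late does not hold: the saddle point is central.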